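The cyclopropyl member is drawn as `C[C:4](C)=[N+:7](C1CC1)[BH3-:5]>>C[CH:4](C)[N:7](C1CC1)[BH2:5]`, and the 1,3-dioxolan-2-yl member as `C[C:4](C)=[N+:7](C1OCCO1)[BH3-:5]>>C[CH:4](C)[N:7](C1OCCO1)[BH2:5]`. The pair shown is made of two reactions of a single class: from left to right as drawn, a hydride shift from boron to carbon in the Lewis adduct of a borane and an imine each time.

The single change between the two structures is the group on N7: cyclopropyl in the cyclopropyl member, 1,3-dioxolan-2-yl in the 1,3-dioxolan-2-yl member. The cyclopropyl group is a three-membered ring of carbon atoms. The 1,3-dioxolan-2-yl group is a five-membered ring, attached through a carbon that stands between two oxygen atoms, with a two-carbon bridge joining those oxygens. On each left-hand side, C4 bears two methyl groups and is doubly bonded to N7, which carries a formal positive charge. N7 is also bonded to B5, which bears three hydrogens, H5 among them, and a formal negative charge. Each right-hand side is a molecule with no formal charges: C4 bears the two methyl groups and the former H5, and B5 bears two hydrogens. In both members, H5-C4 is the new bond of the right-hand side, B5-H5 is lost, and C4-N7 drops to a single bond. On both sides the varied group stands directly on N7, an atom whose bond to C4 changes, and it is one atom removed from C4 and from B5.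

At neither level is a structure relaxed again: reactants and products stand as optimised at B3LYP-D3(BJ)/def2-SVP; for both members the reaction energy is taken between the reactant and the product, each at its lowest located minimum, right-hand side less left-hand side; two reaction energies within 1.0 kcal/mol of each other are too close to call; otherwise the more negative one is named as the lower; the reaction energies compared are electronic ones, for the gas phase. Taken at B3LYP-D3(BJ)/def2-SVP, the reaction energy is -24.1 kcal/mol in the cyclopropyl member's case and -29.5 kcal/mol in the 1,3-dioxolan-2-yl member's; the two differ by 5.4 kcal/mol, with the 1,3-dioxolan-2-yl member the lower. At ωB97M-V/def2-TZVP, -24.0 kcal/mol is computed as the reaction energy of the cyclopropyl member, -29.6 kcal/mol as that of the 1,3-dioxolan-2-yl member: the 1,3-dioxolan-2-yl member is lower in reaction energy by 5.6 kcal/mol. Run the 1,3-dioxolan-2-yl member's reaction forwards and the cyclopropyl member's backwards, on paper: the energy of that exchange is the 1,3-dioxolan-2-yl member's reaction energy less the cyclopropyl member's. On going from B3LYP-D3(BJ)/def2-SVP to ωB97M-V/def2-TZVP the reaction energy of the cyclopropyl member shifts by +0.1 kcal/mol, the one of the 1,3-dioxolan-2-yl member by -0.1 kcal/mol; with its sign, the difference is -5.4 kcal/mol before and -5.6 kcal/mol after the change, 0.2 kcal/mol apart. Within the class (115 counted pairs from 80 reactions), a pair's difference changes by a median of 0.3 kcal/mol, against 0.3 kcal/mol for a reaction energy alone, both as sizes; in eight pairs out of ten the change is 0.6 kcal/mol or less; 79 pairs can be ranked at B3LYP-D3(BJ)/def2-SVP, and at ωB97M-V/def2-TZVP the ranking is unchanged in 74, reversed in none and lost, as too close, in 5; this pair was itself counted. If a further pair from the class is to be judged, carry the difference at B3LYP-D3(BJ)/def2-SVP over unchanged; eight times out of ten the difference at ωB97M-V/def2-TZVP lies within 0.6 kcal/mol of that; in 74 of the 79 ranked pairs the lower member stays the same; here the difference is no steadier than a single reaction energy, whose median shift is 0.3 kcal/mol against 0.3 kcal/mol; the accuracy of either level is not what these counts test. Held against that rule, this pair's difference changes by 0.2 kcal/mol, within the rule's 0.6 kcal/mol; the 1,3-dioxolan-2-yl member stays the lower member, at B3LYP-D3(BJ)/def2-SVP and at ωB97M-V/def2-TZVP.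

How often such an estimate holds was counted on some computed cases of the class; for further cases it may hold less often.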